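The question: for the step `[CH:2]#[N+:1][CH2-:5].C[C:9](C)=[CH:6]C1CC1>>C[C:9]1(C)[CH2:5][N:1]=[CH:2][C@@H:6]1C1CC1`, how high is the barrier, how long are the two forming bonds at the transition state, and where on the path does that transition state stand?

The forecaster judged the orbital match between a strongly nucleophilic ylide and an unactivated alkene to be poor. As drawn, from left to right, this step is a 1,3-dipolar cycloaddition of a nitrile ylide to an alkene. Partner A is `[CH:2]#[N+:1][CH2-:5]`, which bears N1, C2 and C5, and partner B is `C[C:9](C)=[CH:6]C1CC1`, which bears C6 and C9.

In partner A, N1 stands between C2, which carries one hydrogen, and C5, a methylene end. N1 carries the formal positive charge and C5 the formal negative charge. In partner B, C6 and C9 are joined by the double bond. C6 carries a hydrogen and the cyclopropyl group, and C9 carries two methyl groups. C2 and C5 are the two ends of partner A, and C6 and C9 are the two ends of the double bond, so each end of the one partner meets one end of the other. Two bonds form, C2-C6 and C5-C9, while N1-C2 drops from a triple to a double bond and C6-C9 drops to a single bond. The product `C[C:9]1(C)[CH2:5][N:1]=[CH:2][C@@H:6]1C1CC1` is a ring of five atoms that holds a carbon-nitrogen double bond. The new ring runs from C5 through N1, C2, C6 and C9 back to C5. C9 has no hydrogen, so it becomes a quaternary carbon in the product.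

The forecaster reasoned that the poor match should add to the barrier. It argued that building a quaternary centre at C9 should add further cost. The forecaster expected C2 to approach C6 closely, since C6 would bear only a hydrogen and a small cyclopropyl group. It expected the two methyl groups on C9 to keep C5 at a greater distance. The forecaster concluded that C2-C6 should be clearly shorter than C5-C9 at the transition state. The forecaster assumed that a strongly exothermic step from a high-energy dipole should have an early transition state.

The calculation locates the transition state with a single imaginary frequency of 431i cm-1, and the path runs in one stage. Consider the C6 end: the optimised structure has C2-C6 at 2.41 Å at the transition state. The forecast of 2.25 Å for C2-C6 is 0.16 Å shorter than the calculated value. At the C9 end the computed geometry has C5-C9 at 2.44 Å. The forecast of 2.60 Å for C5-C9 is 0.16 Å longer than the calculated value. The finished ring gives the scale for both, with C2-C6 at 1.52 Å at the product end of the path and C5-C9 at 1.56 Å.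

Turning from lengths to bonding, bond orders are Wiberg bond orders in the IAO basis, at B3LYP-D3(BJ)/def2-SVP. Across the two forming bonds the transition state has a C2-C6 bond order of 0.25 at the transition state and a C5-C9 bond order of 0.25. The two forming bonds have made 25% of their change in bond order on average. Inside the partners the structure has a C6-C9 bond order of 1.59 and an N1-C5 bond order of 1.44. The pair of forming bonds shows a synchronicity of 0.99 at the transition state, and at the transition state, C5-C9 and C2-C6 are about equally far along. Along the path C5-C9 and C2-C6 change together. In the motion through the saddle point, of the stretching of the two forming bonds in the imaginary mode, C2-C6 makes up 45%. The blind forecast that the transition state would be early holds: the saddle point is early.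

On the frontier orbitals, the gap from the HOMO of partner B to the LUMO of partner A at B3LYP-D3(BJ)/def2-SVP, 5.5 eV, is smaller than the gap from the HOMO of partner A to the LUMO of partner B at B3LYP-D3(BJ)/def2-SVP, 6.4 eV. Energies remain to be settled: the level is ωB97M-V/def2-TZVP//B3LYP-D3(BJ)/def2-SVP in the gas phase, the energies are given in electronic energy and a barrier is counted from the complex of the two partners, unless something else is named. From end to end the step has a -70.2 kcal/mol reaction energy between the minima at the two ends of the path, in electronic energy at ωB97M-V/def2-TZVP//B3LYP-D3(BJ)/def2-SVP in the gas phase. For the partners at the saddle point, the electronic distortion energy of partner B at B3LYP-D3(BJ)/def2-SVP in the gas phase, 7.9 kcal/mol, is smaller than that of partner A, 12.9 kcal/mol. Next comes an electronic interaction energy of -11.2 kcal/mol between the two distorted partners at the transition state at B3LYP-D3(BJ)/def2-SVP in the gas phase. As for the surroundings, going from the gas phase to the SMD (solvation model based on density) continuum model of acetonitrile at B3LYP-D3(BJ)/def2-SVP, in electronic energy, raises the barrier, counted from the separated molecules, by 2.7 kcal/mol. Likewise, going from the gas phase to the SMD (solvation model based on density) continuum model of toluene at B3LYP-D3(BJ)/def2-SVP, in electronic energy, raises the barrier, counted from the separated molecules, by 1.6 kcal/mol.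

That leaves the barrier asked for in the question. Keeping the structures of the saddle point and of the minima on both sides as B3LYP-D3(BJ)/def2-SVP gave them, the barrier in electronic energy above the complex of the two partners in the gas phase is 14.4 kcal/mol at B3LYP-D3(BJ)/def2-SVP, 15.3 kcal/mol at M06-2X/6-311+G(d,p), 16.6 kcal/mol at M06-2X/def2-TZVP, 16.6 kcal/mol at ωB97X-D/6-311+G(d,p) and 16.1 kcal/mol at ωB97M-V/def2-TZVP. The blind forecast of 13.0 kcal/mol for the barrier in electronic energy above the complex of the two partners at ωB97M-V/def2-TZVP//B3LYP-D3(BJ)/def2-SVP in the gas phase lies 3.1 kcal/mol under the calculated value.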